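`[CoH:1]<-1(<-[C-]#[O+])(<-[C-]#[O+])(<-[P:4](C)(C)c2ccccc2)<-[CH2:3]=[CH:5]1C[C@]1(C)SC(C(=C1O)C)=O`

Start at the metal and read what surrounds Co1 in this drawing: `[CoH:1]<-1(<-[C-]#[O+])(<-[C-]#[O+])(<-[P:4](C)(C)c2ccccc2)<-[CH2:3]=[CH:5]1C[C@]1(C)SC(C(=C1O)C)=O>>[Co:1]([CH2:3][CH2:5]C[C@@]1(SC(=O)C(C)=C1O)C)(<-[C-]#[O+])(<-[P:4](C)(c1ccccc1)C)<-[C-]#[O+]`. The ligands of Co1 at the start include dimethylphenylphosphine and two carbon monoxide ligands. On Co1, P4 starts beside H1. H1 sits directly on Co1, and the alkene made of C3 and C5 holds on to the metal side-on. C3 carries only hydrogens. C5 carries a methylene, and that methylene leads to a ring carbon with a methyl group. From that carbon the ring runs through a sulfur, a carbonyl carbon, a carbon with a methyl group and a carbon with a hydroxyl group, then closes. What kind of step do you have here? What happens here is an insertion of an alkene into a cobalt-hydrogen bond that gives the linear alkyl. Which atoms take part? C5-H1 forms while Co1-H1 and Co1-C5 turn into an agostic contact. In the drawing of the end, Co1 keeps its phosphine and its carbonyls, C3 stays bonded to the metal, and the chain runs on through C5 to the ring, which comes through untouched. What does that end drawing leave open at C5? At the end H1 and C5 are held by Co1 in an agostic contact, which the drawing leaves out. Does the alkene have to swing round before H1 can reach it? At the start the alkene is already lined up with the bond from Co1 to H1. What about the spin state? The complex was taken as a singlet throughout. And the ligand arrangements? One arrangement of the ligands was computed. Behind both geometries and energies stands a neural network potential named OrbMol v2; OrbMol v2 imitates ωB97M-V/def2-TZVPD; a small network taught at this level on similar steps corrected both geometries and energies. Now walk along the path with H1. How far does it still have to go to reach C5? At the transition state C5-H1 is 1.63 Å, after the step 1.18 Å. Has it left the metal at the saddle point? Co1-H1 is 1.49 Å at the saddle, against 1.48 Å before the step and 1.72 Å after the step. What does the metal do with C5 meanwhile? Co1-C5 is 2.23 Å before the step, 2.14 Å at the saddle point and 2.22 Å after the step. And the alkene itself? C5-C3 reads 1.40 Å at the saddle, against 1.36 Å before the step and 1.50 Å after the step. How does C3 settle on the metal? At the saddle point Co1-C3 is 2.07 Å, after the step 1.95 Å. Does the phosphine stay in place? At the transition state Co1-P4 stands at 2.20 Å; it is 2.17 Å before the step and 2.23 Å after the step. What shape does the moving hydrogen trace at the top? The angle C3-Co1-H1 is 88° in the transition state, and the angle Co1-H1-C5 is 86° in the transition structure. What does the journey cost you? Counting starts at the starting form, in gas-phase electronic energy. The step asks for a climb of 3.2 kcal/mol to the saddle point. The path began from a single starting conformer. Where does it land? The second minimum sits 5.1 kcal/mol below the first. What is left out of those energies? The electronic energies contain no zero-point energy, and a hydrogen moves in this step. And the neighbours of this step in the cycle? Only this step of the cycle was computed. The calculation did not choose which carbon ends on cobalt; the drawing set it.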